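Each carbon of the double bond in `C/[CH:6]=[CH:1]\C`, C1 and C6, carries one methyl group and one hydrogen, and the two methyl groups stand cis. The partner `[CH2:7]1[O:8][O:3]1` is a three-membered ring. Its atoms are C7, O8 and O3, with two hydrogens on C7 and O8 bonded to both neighbours. As drawn, the whole step reads `C/[CH:6]=[CH:1]\C.[CH2:7]1[O:8][O:3]1>>C[C@H:6]1[C@@H:1](C)[O:8]1.[CH2:7]=[O:3]`. As drawn, from left to right, this step is an epoxidation of an alkene by a dioxirane.

C6-O8 and C1-O8 form, while O8-O3 and O8-C7 break. C6-C1 drops to a single bond and O3-C7 rises to a double bond. C7 and O3 leave as `C=O`, and O8 stays on C1 and C6 in `C[C@@H]1O[C@@H]1C`.

The forecaster reasoned that the methyl groups would make the double bond a better donor toward O8, and that this would lower the barrier. It reasoned that trading a weak oxygen-oxygen bond for two strong carbon-oxygen bonds and a carbonyl would give a large driving force. Such a driving force should bring the transition state early on the path, with O8-O3 only partly stretched. O8-C7 should have no reason to weaken until O8 is largely bound to C1 and C6. The forecaster concluded that C1-O8 would change before O8-C7. The path should then run in two stages, an oxygen transfer that carries the barrier and then a release of the carbonyl fragment.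

Now to the calculation. Energies are given in electronic energy at B3LYP-D3(BJ)/def2-SVP in the gas phase and a barrier is counted from the complex of the two partners, unless something else is named, and the bond orders are of Wiberg's kind, in the IAO basis.

Where on the path does the transition state lie? The transition state comes at 33% of the stretch of the path in which the bonds change. For the four bonds on O8, once 33% of the stretch of the path in which the bonds change lies behind, the electronic energy at B3LYP-D3(BJ)/def2-SVP in the gas phase has come to 10.9 kcal/mol above the complex of the two partners; C6-O8 measures 2.09 Å (bond order 0.27), C1-O8 measures 2.08 Å (0.28), O8-O3 measures 1.86 Å (0.53), O8-C7 measures 1.42 Å (0.89). The climb to this transition state comes out as a 21.1 kcal/mol barrier above the complex of the two partners, in electronic energy at ωB97M-V/def2-TZVP//B3LYP-D3(BJ)/def2-SVP in the gas phase. The path's own barrier is a 10.9 kcal/mol barrier above the complex of the two partners, in electronic energy at B3LYP-D3(BJ)/def2-SVP in the gas phase. The blind forecast of 12.0 kcal/mol for the barrier in electronic energy above the complex of the two partners at B3LYP-D3(BJ)/def2-SVP in the gas phase was 1.1 kcal/mol too high, which counts as a hit.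

How far have the bonds moved at the transition state? The blind forecast that the transition state would be early holds: at the transition state the four forming and breaking bonds stand, on average, at 29% of their change in bond order; under 40% counts as early and over 60% as late, so it is early; the per cent of the stretch measures something else, the place on the way. O8-O3 is further along than C6-O8 at the transition state, and at the transition state, O8-C7 is less advanced than O8-O3.

Do the bonds change together or one after the other? Along the path C1-O8 and C6-O8 change together. Now the two bonds that break on O8, O8-O3 and O8-C7. O8-O3 is half changed at 36% of the stretch of the path in which the bonds change, and O8-C7 is half changed at 67% of that stretch. In the calculation, along the path O8-C7 lags behind O8-O3. On the sequence of C1-O8 and O8-C7, the blind forecast that C1-O8 would change before O8-C7 along the path has the numbers leaning in its favour: they put C1-O8 ahead, though not by enough on every measure for a firm call. The forecast that the path would run in two stages does not hold: along the path the bonds change in one stage.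

Then, on the same four bonds, once 98% of the stretch of the path in which the bonds change lies behind, the electronic energy at B3LYP-D3(BJ)/def2-SVP in the gas phase has come to 46.5 kcal/mol below the complex of the two partners; C6-O8 measures 1.43 Å (bond order 0.90), C1-O8 measures 1.43 Å (0.90), O8-O3 measures 2.48 Å (0.08), O8-C7 measures 1.98 Å (0.18). The point at 98% of that stretch is not the path's end: its energy stands 15.0 kcal/mol above the minimum at the product end of the path. The whole path carries a -61.5 kcal/mol reaction energy between the minima at the two ends of the path, in electronic energy at B3LYP-D3(BJ)/def2-SVP in the gas phase.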